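What does this six-membered ring do with this alkene, and how high is the barrier?

Start with the groups at the reacting atoms, and read them off the drawing: `C[c:10]1[n:1][n:4][cH:8][n:3][n:5]1.C[C:6](C)=[CH2:7]>>C[C@:10]12[N:1]=[N:4][C@H:8]([N:3]=[N:5]1)[CH2:7][C:6]2(C)C`. Walk around the ring and you meet C10, N1, N4, C8, N3 and N5 in turn. C10 bears a methyl group, and C8 bears one hydrogen. Each ring carbon has two nitrogen neighbours: N1 and N5 beside C10, N4 and N3 beside C8. The nitrogens stand in two bonded pairs, N1 with N4 and N5 with N3, and none of them carries a substituent. C10 and C8 are three bonds apart whichever way you walk around the ring.

In the alkene, C6 carries two methyl groups, and C7 is a methylene end with two hydrogens.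

Now look at the right-hand side of the drawing. Two new bonds appear, C10-C6 and C8-C7, so the two alkene carbons span the ring from one carbon to the other. The methyl-bearing ring carbon meets the carbon with two methyl groups, and the ring carbon with the hydrogen meets the methylene end. The product is a bicycle with C10 and C8 as its bridgeheads. Three bridges of two atoms each connect them: N1 with N4, N5 with N3, and C6 with C7. Any two of these bridges close a six-membered ring. C10 ends up with four neighbours and no hydrogen: its methyl group, N1, N5 and C6. The drawing covers one step, with one saddle point between the two partners and the bicycle.

Energies are electronic, at B3LYP-D3(BJ)/def2-SVP; the barrier is counted from the complex of the two partners; each number in a solvent rests on single points at the gas-phase geometries and is set against the gas phase; 0.5 kcal/mol or less counts as about the same. For this step the calculation finds a barrier of 17.1 kcal/mol in the gas phase. The conductor-like model lowers the barrier by 2.0 kcal/mol in acetonitrile and lowers it by 1.0 kcal/mol in toluene. SMD lowers the barrier by 1.2 kcal/mol in acetonitrile and raises it by 0.4 kcal/mol in toluene: the second counts as about the same as in the gas phase. For toluene SMD leaves the barrier 1.4 kcal/mol above the conductor-like model's, the larger of the two gaps between the models. Charges are IAO charges. The labelled atoms are C10, N1, N4, C8, N3 and N5 of the ring and C6 and C7 of the alkene: at them C10-C6 and C8-C7 form, N5-N3 and N1-N4 each rise to a double bond, and C10-N5, N3-C8, C10-N1, N4-C8 and C6-C7 each drop to a single bond. At the transition state the labelled atoms bear about as much charge, signs aside, as at the reactant end of the path. In every 100 steps computed alike whose labelled atoms bear about as much charge, signs aside, at the transition state, acetonitrile in the conductor-like model lowers the barrier in 51, raises it in 16 and leaves it about the same in 33: this step belongs to the 51 with the lower barrier; in SMD acetonitrile lowers this step's barrier.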